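I start with what is drawn. The diene is `[CH2:7]=[CH:1][CH:6]=[CH2:8]`, four carbons, nothing on them but hydrogen. Its ends are C7 and C8, its inner atoms C1 and C6. The partner is `CC(=O)/[CH:4]=[CH:3]/Cl`. C4 bears the acetyl group, C3 bears the chlorine. The product is `CC(=O)[C@H]1CC=CC[C@@H]1Cl`, a cyclohexene.

I fix the bonds. C7-C4 forms. C8-C3 forms. C1-C6 rises to a double bond. C7-C1 drops to a single bond, C6-C8 drops to a single bond, and C4-C3 drops to a single bond. The reacting atoms form a ring of six atoms at the saddle point, and the approach is exo, with the acetyl carbonyl group s-cis to the C4-C3 double bond.

Now the height, unaided. The forecaster reasoned that the ketone next to the alkene would make it a good partner for the diene. It thought the chlorine would add hardly any activation. The forecaster judged that the exo approach should cost something against the best endo path, and that the barrier should therefore lie a bit above what such pairs usually give. For the reaction energy, the forecaster argued that trading two pi bonds for two sigma bonds in an unstrained ring should release a lot of energy, and that the chlorine would change this hardly at all.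

I need a convention: unless something else is named, an energy here is an electronic energy at ωB97M-V/def2-TZVP on geometries from B3LYP-D3(BJ)/def2-SVP in the gas phase, and a barrier is counted from the separated molecules. The saddle point then stands at a barrier of 17.9 kcal/mol in electronic energy above the separated molecules at ωB97M-V/def2-TZVP//B3LYP-D3(BJ)/def2-SVP in the gas phase. On the height, the blind forecast of 20.0 kcal/mol for the barrier in electronic energy above the separated molecules at ωB97M-V/def2-TZVP//B3LYP-D3(BJ)/def2-SVP in the gas phase lies 2.1 kcal/mol over the calculated value. The product side comes out with a reaction energy of -48.4 kcal/mol in electronic energy between the separate, relaxed molecules of the two sides at ωB97M-V/def2-TZVP//B3LYP-D3(BJ)/def2-SVP in the gas phase. The blind forecast of -40.0 kcal/mol for the reaction energy in electronic energy between the separate, relaxed molecules of the two sides at ωB97M-V/def2-TZVP//B3LYP-D3(BJ)/def2-SVP in the gas phase lies 8.4 kcal/mol over the calculated value.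

Same saddle point, other kinds of energy. I begin with the vibrations: going from electronic energy to electronic energy with zero-point energy at B3LYP-D3(BJ)/def2-SVP in the gas phase raises the barrier, counted from the separated molecules, by 2.0 kcal/mol. That step yields a barrier of 19.9 kcal/mol in electronic energy with zero-point energy above the separated molecules at ωB97M-V/def2-TZVP//B3LYP-D3(BJ)/def2-SVP in the gas phase. The enthalpy of activation is the enthalpy of the saddle point minus that of the starting molecules, thermal terms included. I get a barrier of 18.9 kcal/mol in enthalpy above the separated molecules at ωB97M-V/def2-TZVP//B3LYP-D3(BJ)/def2-SVP in the gas phase. Next the free energy, which is a barrier of 32.6 kcal/mol in free energy (harmonic, 1 atm) above the separated molecules at ωB97M-V/def2-TZVP//B3LYP-D3(BJ)/def2-SVP in the gas phase. With the other treatment of the low modes I find a barrier of 33.0 kcal/mol in free energy (low modes after Grimme, 1 atm) above the separated molecules at ωB97M-V/def2-TZVP//B3LYP-D3(BJ)/def2-SVP in the gas phase. Changing the standard state leaves a barrier of 31.1 kcal/mol in free energy (low modes after Grimme, 1 M) above the separated molecules at ωB97M-V/def2-TZVP//B3LYP-D3(BJ)/def2-SVP in the gas phase.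

Now the level, geometries untouched: keeping the structures of the saddle point and of the minima on both sides as B3LYP-D3(BJ)/def2-SVP gave them, the barrier in electronic energy above the separated molecules in the gas phase is 11.6 kcal/mol at B3LYP-D3(BJ)/def2-SVP, 9.8 kcal/mol at PBE0-D3(BJ)/def2-SVP, 12.4 kcal/mol at PBE0-D3(BJ)/def2-TZVP, 16.0 kcal/mol at ωB97X-D/def2-SVP and 17.9 kcal/mol at ωB97M-V/def2-TZVP. Against the geometry's own level, in electronic energy in the gas phase, the change from B3LYP-D3(BJ)/def2-SVP to PBE0-D3(BJ)/def2-SVP//B3LYP-D3(BJ)/def2-SVP lowers the barrier, counted from the separated molecules, by 1.8 kcal/mol. With the other basis, in electronic energy in the gas phase, the change from B3LYP-D3(BJ)/def2-SVP to PBE0-D3(BJ)/def2-TZVP//B3LYP-D3(BJ)/def2-SVP moves the barrier, counted from the separated molecules, by 0.8 kcal/mol, which counts as about the same. Finally, in electronic energy in the gas phase, the change from B3LYP-D3(BJ)/def2-SVP to ωB97X-D/def2-SVP//B3LYP-D3(BJ)/def2-SVP raises the barrier, counted from the separated molecules, by 4.4 kcal/mol.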